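Student: What does this step do to its atoms, and what can I carry from it to a further step of its kind?

Tutor: Start from the drawing: `C/[N+:2]([O-:9])=[CH:5]/c1ccccc1F.[CH:3]#[CH:6]>>C[N:2]1[O:9][CH:6]=[CH:3][C@@H:5]1c1ccccc1F`. As drawn, from left to right, this step is a 1,3-dipolar cycloaddition of a nitrone to an alkyne. Now look at what sits on the reacting atoms. In the nitrone, N2 bears a methyl group and the formal positive charge, and O9 bears the formal negative charge. C5, double-bonded to N2, bears one hydrogen and a phenyl ring with fluorine on the ring carbon next to the one bonded to C5. In the alkyne, C3 and C6 each bear one hydrogen and share a triple bond. Two bonds form: C5-C3 and O9-C6. C5-N2 drops to a single bond, and C3-C6 is a double bond in the product. The product is a five-membered ring of N2, O9, C6, C3 and C5, and it carries no formal charge. C5 has four different neighbours there, namely hydrogen, the fluorinated phenyl ring, N2 and C3, and is drawn as one stereocentre.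

No structure was relaxed in a solvent model: each such model acts on the gas-phase geometries as they are; the level is B3LYP-D3(BJ)/def2-SVP throughout, and the kind of energy is electronic; each barrier stands above the separated molecules. The barrier of this step is 11.5 kcal/mol in the gas phase, 15.0 kcal/mol in a conductor-like polarizable continuum model of acetonitrile: a change of +3.5 kcal/mol. Taking the 473 counted steps of the class together, a median shift of +3.8 kcal/mol is found, and a span of +2.3 kcal/mol to +5.1 kcal/mol for eight of ten; this step is one of the counted; it lies within that span. With a further step of the class in view, add 3.8 kcal/mol to its barrier in the gas phase to estimate the one in the conductor-like model of acetonitrile; that estimate has a margin of 1.5 kcal/mol, the span's greatest distance from the median; no error of a continuum model is in that margin, only the spread of the shift. On the present step 11.5 kcal/mol plus 3.8 kcal/mol comes out at 15.3 kcal/mol; the calculation in the conductor-like model of acetonitrile gives 15.0 kcal/mol, a distance of 0.3 kcal/mol, inside the margin; the barrier in the gas phase, left as it is, lies 3.5 kcal/mol from the value computed in the conductor-like model of acetonitrile.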